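In `C[C@:1]1([CH:8]=O)[CH:7]=[CH:9][CH:5]=[C:6]1c1ccccn1>>C[C:1]1=[C:6](c2ccccn2)[CH:5]=[CH:9][C@@H:7]1[CH:8]=O`, one bond has to be made and one broken: C8-C7 forms and C8-C1 breaks. What do the drawn structures demand beyond that? In the reactant, C1 carries the methyl group and the formyl carbon C8, and its neighbours in the five-membered carbon ring are C7 and C6. C6 bears the pyridine ring. In the product, C7 bears both C8 and its hydrogen, and C1 keeps the methyl group. C8 keeps its oxygen and its hydrogen throughout. The ring has to rearrange its double bonds as well: C1-C6 rises to a double bond and C9-C5 rises to a double bond, whereas C7-C9 drops to a single bond and C5-C6 drops to a single bond. The step drawn here, read from left to right, is a [1,5]-sigmatropic shift of an acyl group around a cyclopentadiene ring.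

The structures give no energy, and three things stay open. How high is the barrier? What separates the two ends of the path? How far does each number differ from level to level? The saddle point and the minima on both sides were optimised at B3LYP-D3(BJ)/def2-SVP, and every other level here is a single point on those geometries. The setting, unless another is named: electronic energy, B3LYP-D3(BJ)/def2-SVP, the gas phase, with a barrier measured from the reactant at its lowest located minimum.

What does the geometry's own level say about the cost of carrying C8 across to C7? The calculation gives a barrier of 15.9 kcal/mol in electronic energy above the reactant at its lowest located minimum at B3LYP-D3(BJ)/def2-SVP in the gas phase. For the two ends of the path, it gives a reaction energy of 1.8 kcal/mol in electronic energy between the reactant and the product, each at its lowest located minimum at B3LYP-D3(BJ)/def2-SVP in the gas phase.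

Can a sceptic trust these values at another level? Take B3LYP/def2-SVP next, on the same structures. Its single point comes to a barrier of 14.8 kcal/mol in electronic energy above the reactant at its lowest located minimum at B3LYP/def2-SVP//B3LYP-D3(BJ)/def2-SVP in the gas phase. The ends of the path then stand at a reaction energy of 0.5 kcal/mol in electronic energy between the reactant and the product, each at its lowest located minimum at B3LYP/def2-SVP//B3LYP-D3(BJ)/def2-SVP in the gas phase. How large is the shift in the barrier? Going from B3LYP-D3(BJ)/def2-SVP to B3LYP/def2-SVP//B3LYP-D3(BJ)/def2-SVP, in electronic energy in the gas phase, lowers the barrier, counted from the reactant at its lowest located minimum, by 1.1 kcal/mol.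

A third level remains, and its single point comes to a barrier of 15.1 kcal/mol in electronic energy above the reactant at its lowest located minimum at M06-2X/6-31G(d)//B3LYP-D3(BJ)/def2-SVP in the gas phase. For reactant and product, the same level yields a reaction energy of 1.9 kcal/mol in electronic energy between the reactant and the product, each at its lowest located minimum at M06-2X/6-31G(d)//B3LYP-D3(BJ)/def2-SVP in the gas phase. What is the shift this time? Going from B3LYP-D3(BJ)/def2-SVP to M06-2X/6-31G(d)//B3LYP-D3(BJ)/def2-SVP, in electronic energy in the gas phase, moves the barrier, counted from the reactant at its lowest located minimum, by 0.8 kcal/mol: the two values count as about the same.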